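As drawn, the step is `CC(C)=[C:5]1[O:2][C:6](=O)[C@H:3]1c1ncco1>>CC(C)=[C:5]=[O:2].O=[C:6]=[CH:3]c1ncco1`. The ring of the reactant has four atoms. Its members are C3, C5, C6 and O2. C3 carries one hydrogen and an oxazolyl ring, and it stands between C5 and C6. C5 carries an exocyclic double bond to a carbon bearing two methyl groups. C6 carries the carbonyl oxygen, and O2 joins C6 to C5. What must change? C3-C5 breaks and C6-O2 breaks. On the right, O2-C5 rises to a double bond and C3-C6 rises to a double bond.

The step drawn here, read from left to right, is a [2+2] cycloreversion of a 4-alkylidene beta-lactone to two ketenes.

What should such a step cost? The forecaster reasoned that ketenes were high in energy. It expected the opening of the four-membered ring to repay less than the ester carbonyl and the carbon-oxygen single bond cost, and it concluded that the step would be uphill. The forecaster thought that the methyl groups and the oxazolyl ring would stabilise the product ketenes. The forecaster argued that the oxazolyl ring would also ease the barrier, since the transition structure should carry carbanion character at C3.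

Any barrier needs its terms fixed first. The level is ωB97M-V/def2-TZVP//B3LYP-D3(BJ)/def2-SVP in the gas phase and the energies are given in electronic energy, unless something else is named; a barrier is counted from the reactant at its lowest located minimum.

How high is the saddle point, then? The calculation finds a 59.6 kcal/mol barrier in electronic energy above the reactant at its lowest located minimum at ωB97M-V/def2-TZVP//B3LYP-D3(BJ)/def2-SVP in the gas phase. The blind forecast of 44.0 kcal/mol for the barrier in electronic energy above the reactant at its lowest located minimum at ωB97M-V/def2-TZVP//B3LYP-D3(BJ)/def2-SVP in the gas phase was 15.6 kcal/mol too low.

Is a bare electronic energy the right quantity to quote? Zero-point energy is the vibrational energy that a molecule retains in its lowest state. With that term included, the saddle point stands at a 56.4 kcal/mol barrier in electronic energy with zero-point energy above the reactant at its lowest located minimum at ωB97M-V/def2-TZVP//B3LYP-D3(BJ)/def2-SVP in the gas phase. What does enthalpy say? Its answer is a 56.8 kcal/mol barrier in enthalpy above the reactant at its lowest located minimum at ωB97M-V/def2-TZVP//B3LYP-D3(BJ)/def2-SVP in the gas phase.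

The free energy has to be asked for next, and the computed answer is a 55.9 kcal/mol barrier in free energy (harmonic, 1 atm) above the reactant at its lowest located minimum at ωB97M-V/def2-TZVP//B3LYP-D3(BJ)/def2-SVP in the gas phase. The same correction can be read at the geometry level: going from electronic energy to free energy (harmonic, 1 atm) at B3LYP-D3(BJ)/def2-SVP in the gas phase lowers the barrier, counted from the reactant at its lowest located minimum, by 3.7 kcal/mol. What of the low modes? Their treatment yields a 56.0 kcal/mol barrier in free energy (low modes after Grimme, 1 atm) above the reactant at its lowest located minimum at ωB97M-V/def2-TZVP//B3LYP-D3(BJ)/def2-SVP in the gas phase. And the standard state? A change of it gives a 55.9 kcal/mol barrier in free energy (harmonic, 1 M) above the reactant at its lowest located minimum at ωB97M-V/def2-TZVP//B3LYP-D3(BJ)/def2-SVP in the gas phase and a 56.0 kcal/mol barrier in free energy (low modes after Grimme, 1 M) above the reactant at its lowest located minimum at ωB97M-V/def2-TZVP//B3LYP-D3(BJ)/def2-SVP in the gas phase.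

One question remains about the count: from where does it start? The minimum at the reactant end of the path is a starting point of its own, and from it the calculation has a 59.6 kcal/mol barrier in electronic energy above the minimum at the reactant end of the path at ωB97M-V/def2-TZVP//B3LYP-D3(BJ)/def2-SVP in the gas phase.

Where does the step lead?

The path ends with a 25.9 kcal/mol reaction energy in electronic energy between the minima at the two ends of the path at ωB97M-V/def2-TZVP//B3LYP-D3(BJ)/def2-SVP in the gas phase. The geometry level reports a 22.7 kcal/mol reaction energy in electronic energy between the minima at the two ends of the path at B3LYP-D3(BJ)/def2-SVP in the gas phase. The separated molecules show a 30.1 kcal/mol reaction energy in electronic energy between the separate, relaxed molecules of the two sides at ωB97M-V/def2-TZVP//B3LYP-D3(BJ)/def2-SVP in the gas phase. The blind forecast of 24.0 kcal/mol for the reaction energy in electronic energy between the separate, relaxed molecules of the two sides at ωB97M-V/def2-TZVP//B3LYP-D3(BJ)/def2-SVP in the gas phase was 6.1 kcal/mol too low.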